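In the reaction `O=C[C:1](=[CH2:3])[CH2:9][N:8]=[N+:5]=[N-:2]>>O=C[C:1]([CH2:3][N:2]=[N+:5]=[N-:8])=[CH2:9]`, the carbon C1 carries a formyl group, and it stands next to both reacting carbons: C3, a methylene end joined to C1 by the double bond, and C9, a methylene group joined to C1 by a single bond. C9 also bears the azide group through N8. From N8 the azide group runs on to the central nitrogen N5, which carries the formal positive charge, and then to the terminal nitrogen N2, which carries the formal negative charge. The formyl group takes no part in the bond changes as drawn: its carbon and oxygen stay the same on both sides. On the product side, the azide group is attached to C3 through N2, N8 is the terminal nitrogen with the formal negative charge, and C9 is the methylene end.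

Reading the two sides against each other, N2-C3 forms and N8-C9 breaks. C1-C3 drops to a single bond, and C9-C1 rises to a double bond. N5-N2 and N8-N5 are drawn double on both sides. The atoms C3, C1, C9, N8, N5 and N2 make up an open chain of six in the reactant, and N2 and C3 are its two ends, so the new bond joins the ends of that chain and the lost bond is the middle one. As drawn, from left to right, this step is a [3,3]-sigmatropic shift of an allylic azide (Winstein rearrangement). The molecules on the two sides of this step are the same, though atoms have changed places: the step is degenerate.

Energies and bond orders now enter. Here the level is B3LYP-D3(BJ)/def2-SVP in the gas phase, energies are told in electronic energy and a barrier is measured from the minimum at the reactant end of the path, save where something else is named. The bond orders are of Wiberg's kind, in the IAO basis. The pairs to watch are N2 with C3 and N8 with C9. 3% into the stretch of the path in which the bonds change, the electronic energy at B3LYP-D3(BJ)/def2-SVP in the gas phase stands at 9.2 kcal/mol above the minimum at the reactant end of the path; N2-C3 is 2.56 Å long (bond order 0.05), N8-C9 is 1.53 Å long (0.88).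

Where does the transition state lie? The transition state lies at 50% of the stretch of the path in which the bonds change. How high is the barrier? The calculation gives a barrier that comes to 26.1 kcal/mol in electronic energy above the minimum at the reactant end of the path at B3LYP-D3(BJ)/def2-SVP in the gas phase. Beside it stands a barrier that comes to 27.5 kcal/mol in electronic energy above the minimum at the reactant end of the path at ωB97M-V/def2-TZVP//B3LYP-D3(BJ)/def2-SVP in the gas phase. What lengths and bond orders do N2-C3 and N8-C9 have at the transition state? 50% into the stretch of the path in which the bonds change, the electronic energy at B3LYP-D3(BJ)/def2-SVP in the gas phase stands at 26.1 kcal/mol above the minimum at the reactant end of the path; N2-C3 is 2.01 Å long (bond order 0.42), N8-C9 is 2.05 Å long (0.39). What does the progress of the bond changes say of the transition state? Judged by how far the bond changes have come at the transition state, 51% on average (under 40% early, over 60% late), the transition state is central; the per cent of the stretch says where it lies on the way, which is another measure. The path has a single stage.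

Attention then stays on N2 with C3 and N8 with C9. 97% into the stretch of the path in which the bonds change, the electronic energy at B3LYP-D3(BJ)/def2-SVP in the gas phase stands at 10.6 kcal/mol above the minimum at the reactant end of the path; N2-C3 is 1.53 Å long (bond order 0.88), N8-C9 is 2.62 Å long (0.05). At 97% of that stretch the path is not yet at its end: the energy there lies 8.8 kcal/mol above the minimum at the product end of the path. The step has a reaction energy of 1.8 kcal/mol in electronic energy between the minima at the two ends of the path at B3LYP-D3(BJ)/def2-SVP in the gas phase.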